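`c1ccc([C:7]#[C:4][CH2:9][O:1][CH:2]=[CH2:3])cc1`

Which bonds change in this step, and between which labelled atoms? The ring in which the bonds change has six atoms, C3, C2, O1, C9, C4 and C7, in `c1ccc([C:7]#[C:4][CH2:9][O:1][CH:2]=[CH2:3])cc1>>c1ccc([C:7]([CH2:3][CH:2]=[O:1])=[C:4]=[CH2:9])cc1`. As drawn, from left to right, this step is a propargyl Claisen-type [3,3]-sigmatropic rearrangement to an allene. The reactant `[CH2:3]=[CH:2][O:1][CH2:9][C:4]#[C:7]c1ccccc1` is an ether: O1 carries a vinyl group made up of C2 and C3, and on its other side a propargyl chain whose methylene carbon C9 is joined to the alkyne carbons C4 and C7. The product `[CH2:9]=[C:4]=[C:7]([CH2:3][CH:2]=[O:1])c1ccccc1` is an open-chain aldehyde that also holds an allene: C2 and O1 form the carbonyl group, and C7, C4 and C9 form the allene, with C9 as its terminal methylene. On the product side C3-C7 is a new bond, joining the terminal carbon of the vinyl group to the alkyne carbon remote from C9. O1-C9 is lost, and O1 is left bonded to C2 alone. In the same step C2-O1 rises to a double bond and C3-C2 drops to a single bond. C9-C4 rises to a double bond, and C4-C7 drops from a triple to a double bond. A phenyl ring sits on C7. In the reactant C3 is a terminal methylene, C2 bears one hydrogen, and C4 bears none. Throughout this class one molecule becomes another; geometries, harmonic frequencies and energies are all computed at B3LYP-D3(BJ)/def2-SVP in the gas phase; a reaction energy here is the product side's energy less the reactant side's, taken between the reactant and the product, each at its lowest located minimum. In electronic energy the reaction energy is -21.2 kcal/mol, with zero-point energy -22.0 kcal/mol: this step's correction comes to -0.8 kcal/mol. Every vibration keeps some energy even at absolute zero, its zero-point energy; the number of molecules stays the same, so no free motion is traded for vibration: the correction comes from vibrations that have grown stiffer or softer. Over 14,077 computed steps of every class in which one molecule becomes another (up to 26 non-hydrogen atoms), 0.0 kcal/mol is the median correction, and from -0.9 kcal/mol to +1.8 kcal/mol lie four in five; a step of an unknown class can go by its electronic reaction energy alone, give or take 1.8 kcal/mol. Set apart as this class, 197 counted steps show a median correction of -0.9 kcal/mol, with -1.2 kcal/mol to -0.3 kcal/mol for four in five; this step lies inside that range. For a further step of the class: take 0.9 kcal/mol off its electronic reaction energy to obtain the one with zero-point energy; margin 0.6 kcal/mol, as far as that range reaches from the median; it is the correction's spread that the margin measures: how accurate the reaction energy is at this level is another matter. On this step the coarser rule adds nothing: -21.2 kcal/mol against -22.0 kcal/mol computed, 0.8 kcal/mol apart, inside the coarser rule's margin of 1.8 kcal/mol. By the class's median, -21.2 kcal/mol less 0.9 kcal/mol, the estimate for this step is -22.1 kcal/mol: a gap of 0.1 kcal/mol to the computed -22.0 kcal/mol, inside the class's margin of 0.6 kcal/mol; the nearer estimate is the class's.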